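The bonds to be made and changed lie between the labelled atoms of `[N-:4]=[N+:1]=[O:7].O=C(OCc1ccccc1)[CH:2]=[CH2:6]>>O=C(OCc1ccccc1)[C@H:2]1[N:4]=[N:1][O:7][CH2:6]1`. As drawn, from left to right, this step is a 1,3-dipolar cycloaddition of nitrous oxide to an alkene.

Two bonds form: O7-C6 and N4-C2. Two further bonds, each drawn double in the reactants, change in the same step: O7-N1 drops to a single bond, and C6-C2 drops to a single bond. N4-N1 is drawn as a double bond on both sides of the arrow.

Nitrous oxide is a chain of three atoms, with N4 and O7 at its ends and N1 in the centre. As drawn, N4 bears a formal negative charge and N1 a formal positive charge, while O7 bears no formal charge. N1 carries two double bonds, one to each end of the chain, and gains no new partner in this step. The new bonds are made at the two ends, N4 and O7.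

The other reactant is benzyl acrylate, whose alkene carbons are C2 and C6. C6 is a terminal methylene carbon with two hydrogens. C2 carries one hydrogen and the ester group, attached through its carbonyl carbon. The single-bonded oxygen of that ester bears a benzyl group. The bonds of the ester group and of the phenyl ring stand outside the list of bonds that change, and no hydrogen moves between atoms. The pairing as drawn joins the nitrogen end N4 to the ester-bearing carbon C2, and the oxygen end O7 to the methylene carbon C6.

New in the product is a five-membered ring containing both nitrogens, the oxygen and both former alkene carbons, with no formal charges left. C2 now bears four different groups and is drawn with one configuration.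

B3LYP-D3(BJ)/def2-SVP for energies, geometries and harmonic frequencies alike, ideal gases at 298.15 K and 1 atm each; in this class two molecules meet at the saddle point, and barriers count from the separated molecules. Added here are the changes in zero-point energy and thermal enthalpy and the entropy term, which is minus the temperature times the change in entropy. 23.1 kcal/mol in electronic energy, 34.8 kcal/mol in free energy: a correction of +11.7 kcal/mol. By itself the entropy term is +11.6 kcal/mol: two molecules that moved freely are one unit at the saddle point, and that motion is now vibration. Over 76 counted reactions of the class: a median of +12.0 kcal/mol, +11.7 kcal/mol to +12.3 kcal/mol for four in five; here it lies at the lower end of that range. Adding 12.0 kcal/mol to the electronic barrier of each of these reactions gave the one in free energy to within 0.3 kcal/mol in at least four cases in five: the margin to keep. Here: 23.1 kcal/mol plus 12.0 kcal/mol makes 35.1 kcal/mol, against 34.8 kcal/mol computed: 0.3 kcal/mol apart, inside the margin.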